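Look at what sits on the reacting atoms of `C[c:9]1[n:3][cH:2][cH:5][n:10][n:7]1` and `[CH2:6]=[CH:8]CCC`. C9 carries the methyl group and stands between N3 and N7. C5 carries a hydrogen, with N10 and C2 as its ring neighbours. In the alkene, C8 carries the propyl chain, and C6 is a bare methylene end. What has to happen to reach `CCC[C@@H:8]1[CH2:6][C@:9]2(C)[N:3]=[CH:2][C@H:5]1[N:10]=[N:7]2`? Two new bonds form, C9-C6 and C5-C8. In the same step C6-C8 drops to a single bond, while N7-N10 and N3-C2 rise to double bonds.

What would you predict from the drawings alone? The forecaster pictured the ring as an electron-poor partner and the alkene as an electron-rich one. It reasoned that the methyl group on C9 would weaken that match slightly. The forecaster thought the propyl chain on C8 would help the match a little. It judged an unactivated terminal alkene to be a sluggish partner and expected a climb clearly above that of activated partners. For the reaction energy, the forecaster reasoned that two new sigma bonds in place of two pi bonds should pay well. It expected the lost ring stabilisation and the cost of the bicyclic skeleton to offset most of that gain, and it expected the step to stay on the downhill side.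

Now to the calculation, where energies are given in electronic energy at ωB97M-V/def2-TZVP//B3LYP-D3(BJ)/def2-SVP in the gas phase, unless something else is named, and a barrier is counted from the separated molecules. How high is the saddle point? The calculation arrives at a barrier of 19.5 kcal/mol in electronic energy above the separated molecules at ωB97M-V/def2-TZVP//B3LYP-D3(BJ)/def2-SVP in the gas phase. The blind forecast of 28.0 kcal/mol for the barrier in electronic energy above the separated molecules at ωB97M-V/def2-TZVP//B3LYP-D3(BJ)/def2-SVP in the gas phase came out 8.5 kcal/mol too high. At the other end of the step stands a reaction energy in electronic energy between the separate, relaxed molecules of the two sides at ωB97M-V/def2-TZVP//B3LYP-D3(BJ)/def2-SVP in the gas phase that comes to -19.5 kcal/mol. The blind forecast of -8.0 kcal/mol for the reaction energy in electronic energy between the separate, relaxed molecules of the two sides at ωB97M-V/def2-TZVP//B3LYP-D3(BJ)/def2-SVP in the gas phase came out 11.5 kcal/mol too high.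

You can quote that same saddle point in other kinds of energy, so let us walk through them. Next in line comes a barrier of 21.5 kcal/mol in electronic energy with zero-point energy above the separated molecules at ωB97M-V/def2-TZVP//B3LYP-D3(BJ)/def2-SVP in the gas phase. And enthalpy? Going from electronic energy to enthalpy at B3LYP-D3(BJ)/def2-SVP in the gas phase moves the barrier, counted from the separated molecules, by 0.9 kcal/mol, which counts as about the same. The value itself is a barrier of 20.4 kcal/mol in enthalpy above the separated molecules at ωB97M-V/def2-TZVP//B3LYP-D3(BJ)/def2-SVP in the gas phase.

What is the free energy of activation? It is the height of the saddle point over the starting molecules, counted in the quantity on which a rate constant depends. Going from electronic energy to free energy (harmonic, 1 atm) at B3LYP-D3(BJ)/def2-SVP in the gas phase raises the barrier, counted from the separated molecules, by 16.3 kcal/mol. That brings you to a barrier of 35.8 kcal/mol in free energy (harmonic, 1 atm) above the separated molecules at ωB97M-V/def2-TZVP//B3LYP-D3(BJ)/def2-SVP in the gas phase. What about the low modes? Their treatment leaves you with a barrier of 35.8 kcal/mol in free energy (low modes after Grimme, 1 atm) above the separated molecules at ωB97M-V/def2-TZVP//B3LYP-D3(BJ)/def2-SVP in the gas phase. And the standard state? Its change gives a barrier of 33.9 kcal/mol in free energy (harmonic, 1 M) above the separated molecules at ωB97M-V/def2-TZVP//B3LYP-D3(BJ)/def2-SVP in the gas phase. With both changes made, the figure is a barrier of 33.9 kcal/mol in free energy (low modes after Grimme, 1 M) above the separated molecules at ωB97M-V/def2-TZVP//B3LYP-D3(BJ)/def2-SVP in the gas phase.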